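Let us start with what we can read off the board. Both molecules are drawn with a five-membered carbon ring that holds two double bonds and carries a silyl group on its one saturated ring carbon. We have `Cc1ccc(C2=CC=C[C@H]2[SiH3])cc1` and `COC1=CC=C[C@@H]1[SiH3]`. The labelled reaction of the first one is `Cc1ccc([C:2]2=[CH:4][CH:9]=[CH:6][C@H:5]2[SiH3:1])cc1>>Cc1ccc([C@:2]2([SiH3:1])[CH:4]=[CH:9][CH:6]=[CH:5]2)cc1`, and the second runs in the same way. Si1 moves from C5 to its ring neighbour C2. Si1-C5 breaks and Si1-C2 forms, while C5-C6 and C4-C9 gain double-bond character and C2-C4 and C9-C6 drop to a single bond. One thing differs between the two: the group on C2, a 4-methylphenyl group in one member and a methoxy group in the other. It sits directly on the atom that gains the silicon.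

What would we look for from the structures alone? The forecaster pictured the ring carbons sharing a delocalized electron system at the transition state. It reasoned that negative charge would gather on them. The forecaster reasoned that the aryl ring should spread that charge. The forecaster argued that the methoxy lone pairs would repel it. The forecaster expected the 4-methylphenyl member to have the lower barrier, and it guessed a size for the gap.

Energies are given in electronic energy at ωB97M-V/def2-TZVP//B3LYP-D3(BJ)/def2-SVP in the gas phase, unless something else is named, and a barrier is counted from the reactant at its lowest located minimum. The blind forecast that the 4-methylphenyl member would have the lower barrier holds: the barrier in electronic energy above the reactant at its lowest located minimum at ωB97M-V/def2-TZVP//B3LYP-D3(BJ)/def2-SVP in the gas phase for the methoxy member, 19.3 kcal/mol, is higher than that for the 4-methylphenyl member, 14.4 kcal/mol. Concerning the margin, the blind forecast of 2.0 kcal/mol for the gap by which the 4-methylphenyl member would lie below the other, both barriers taken in electronic energy above the reactant at its lowest located minimum at ωB97M-V/def2-TZVP//B3LYP-D3(BJ)/def2-SVP in the gas phase, came out 2.9 kcal/mol too small. Taking this as one change on C2, the barrier in electronic energy above the reactant at its lowest located minimum at ωB97M-V/def2-TZVP//B3LYP-D3(BJ)/def2-SVP in the gas phase of the 4-methylphenyl member lies 4.9 kcal/mol below that of the methoxy member.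

Now we look at each member's transition state. The group sits on C2. The bond to ask about next is Si1-C2, the one that forms. The optimised structures have Si1-C2 measuring 2.16 Å at the transition state of the 4-methylphenyl member and Si1-C2 measuring 2.13 Å at the transition state of the methoxy member. Then we go over to C5, where Si1-C5 breaks. Here Si1-C5 at the transition state of the 4-methylphenyl member, 2.18 Å, is shorter than that bond at the transition state of the methoxy member, 2.24 Å. Holding each structure up by itself, Si1-C2 at the transition state of the methoxy member, 2.13 Å, is shorter than Si1-C5, 2.24 Å. In the other structure, Si1-C2 at the transition state of the 4-methylphenyl member, 2.16 Å, and Si1-C5, 2.18 Å, are about the same.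

How far have these two bonds travelled? The bond orders are of Wiberg's kind, in the IAO basis, at B3LYP-D3(BJ)/def2-SVP. In the calculation, the mean share of their change in bond order that the two forming and breaking bonds have made at the transition state of the methoxy member, 60%, is larger than that at the transition state of the 4-methylphenyl member, 53%. And how evenly do they change? The synchronicity at the transition state of the methoxy member, 0.99, and that at the transition state of the 4-methylphenyl member, 1.00, are about the same. Placing each saddle point on its path, the transition state of the methoxy member is late, and the transition state of the 4-methylphenyl member is central.

Where does each step end? The reaction energy in electronic energy between the separate, relaxed molecules of the two sides at ωB97M-V/def2-TZVP//B3LYP-D3(BJ)/def2-SVP in the gas phase for the methoxy member, 14.1 kcal/mol, is higher than that for the 4-methylphenyl member, 5.4 kcal/mol. To finish, the board gets one more pair of barriers: the barrier in electronic energy above the reactant at its lowest located minimum at B3LYP-D3(BJ)/def2-SVP in the gas phase for the 4-methylphenyl member, 17.0 kcal/mol, is lower than that for the methoxy member, 20.9 kcal/mol.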